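How high is the barrier of the step below, and how far does that number differ from one level to the next?

The groups at the reacting atoms can be read off the drawn reaction: `[cH:6]1[cH:10][n:1][n:8][cH:3][n:5]1.CN(C)/[CH:11]=[CH:2]/C=O>>CN(C)[C@H:11]1[C@@H:10]2[CH:6]=[N:5][C@@H:3]([N:8]=[N:1]2)[C@@H:2]1C=O`. On the alkene, C11 carries the dimethylamino group and C2 carries the formyl group, and each of these two carbons also has one hydrogen. In the six-membered azine ring, C3 carries a hydrogen and stands between N8 and N5, while C10 carries a hydrogen and stands between N1 and C6. As drawn, from left to right, this step is a Diels-Alder reaction of an azine with an alkene. C10-C11 and C3-C2 form, so two new bonds join the alkene to the ring. C11-C2 drops to a single bond. N1-N8 rises to a double bond, and this pair of nitrogen atoms bridges C3 and C10 in the product. C6-N5 also rises to a double bond.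

The saddle point and the minima on both sides were optimised at B3LYP-D3(BJ)/def2-SVP, and each other level below is a single point on those geometries. The level is B3LYP-D3(BJ)/def2-SVP in the gas phase and the energies are given in electronic energy, unless something else is named; a barrier is counted from the separated molecules. What are the barrier and the reaction energy at the level of the geometry? The calculation gives a barrier above the separated molecules, in electronic energy at B3LYP-D3(BJ)/def2-SVP in the gas phase that comes to 18.4 kcal/mol. The step carries a 2.3 kcal/mol reaction energy between the separate, relaxed molecules of the two sides, in electronic energy at B3LYP-D3(BJ)/def2-SVP in the gas phase.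

The first single point keeps the basis set of the geometry's level. What barrier belongs to it? The calculation then arrives at a barrier above the separated molecules, in electronic energy at B3LYP/def2-SVP//B3LYP-D3(BJ)/def2-SVP in the gas phase that comes to 29.8 kcal/mol. Beside it stands a 13.3 kcal/mol reaction energy between the separate, relaxed molecules of the two sides, in electronic energy at B3LYP/def2-SVP//B3LYP-D3(BJ)/def2-SVP in the gas phase. Set against B3LYP-D3(BJ)/def2-SVP, B3LYP/def2-SVP//B3LYP-D3(BJ)/def2-SVP raises the barrier, counted from the separated molecules, by 11.4 kcal/mol, both in electronic energy in the gas phase.

The second single point keeps the functional name of the first and takes another basis set. What does this change in the basis set bring? Next comes a barrier above the separated molecules, in electronic energy at B3LYP/6-31G(d)//B3LYP-D3(BJ)/def2-SVP in the gas phase that comes to 29.5 kcal/mol. The reaction comes with an 11.6 kcal/mol reaction energy between the separate, relaxed molecules of the two sides, in electronic energy at B3LYP/6-31G(d)//B3LYP-D3(BJ)/def2-SVP in the gas phase. Set against B3LYP-D3(BJ)/def2-SVP, B3LYP/6-31G(d)//B3LYP-D3(BJ)/def2-SVP raises the barrier, counted from the separated molecules, by 11.1 kcal/mol, both in electronic energy in the gas phase.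

The last single point has another functional name and a third basis set. The calculation closes the series with a barrier above the separated molecules, in electronic energy at PBE0-D3(BJ)/def2-TZVP//B3LYP-D3(BJ)/def2-SVP in the gas phase that comes to 18.0 kcal/mol. The step carries a -3.0 kcal/mol reaction energy between the separate, relaxed molecules of the two sides, in electronic energy at PBE0-D3(BJ)/def2-TZVP//B3LYP-D3(BJ)/def2-SVP in the gas phase. Set against B3LYP-D3(BJ)/def2-SVP, PBE0-D3(BJ)/def2-TZVP//B3LYP-D3(BJ)/def2-SVP moves the barrier, counted from the separated molecules, by 0.4 kcal/mol, which counts as about the same, both in electronic energy in the gas phase.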